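The question is this: for the step `CCC[CH2:8][C@H:6](C)[O:3][C:2](SC)=[S:7]>>CCC/[CH:8]=[CH:6]\C.CS[C:2](=[O:3])[SH:7]`, how high is the barrier, how long are the bonds to H8 at the transition state, and what does that transition state look like?

The forecaster could see the structures, the bonds that change, the level and the medium. It could see no number of the calculation. The drawing itself shows the following. C6 carries a methyl group and O3, and O3 links C6 to C2. C2 bears the methylthio group and is doubly bonded to S7. The neighbouring carbon C8 carries H8 and the propyl chain. On the product side the former H8 stands on S7, and the alkene and the carbonyl group have appeared. H8-S7 forms, H8-C8 breaks and C6-O3 breaks. C8-C6 rises to a double bond, O3-C2 rises to a double bond and C2-S7 drops to a single bond.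

The step drawn here, read from left to right, is a Chugaev elimination.

The forecaster pictured S7 reaching back across a cycle of six atoms to take H8 from C8 as C6-O3 lets go. All the bond changes should happen in one transition state. The forecaster judged the thiocarbonyl sulfur a soft and fairly good acceptor of hydrogen. The barrier should reflect the cost of stretching the carbon-hydrogen bond and the carbon-oxygen bond at once. That cost should be offset by the partial formation of the sulfur-hydrogen bond and by the two growing double bonds. The forecaster thought that the cis alkene on the drawn path should bring the propyl group and the methyl group to the same side at some extra cost. The forecaster reasoned from these costs to a single figure for the free energy barrier. For the geometry the forecaster expected a roughly balanced transition state. It expected the carbon-hydrogen bond to be stretched well beyond its normal length and not yet gone. It expected the sulfur-hydrogen bond to be noticeably longer than in the product. The forecaster concluded that the transition state would be central.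

Now to the calculation, and to the energies. Unless something else is named, an energy here is a free energy (low modes after Grimme, 1 atm) at ωB97M-V/def2-TZVP on geometries from B3LYP-D3(BJ)/def2-SVP in the gas phase and a barrier is counted from the minimum at the reactant end of the path. The step as a whole comes with a reaction energy of -3.4 kcal/mol in free energy (low modes after Grimme, 1 atm) between the minima at the two ends of the path at ωB97M-V/def2-TZVP//B3LYP-D3(BJ)/def2-SVP in the gas phase. For the climb to the transition state the calculation gives a barrier that comes to 28.7 kcal/mol in free energy (low modes after Grimme, 1 atm) above the minimum at the reactant end of the path at ωB97M-V/def2-TZVP//B3LYP-D3(BJ)/def2-SVP in the gas phase. The blind forecast of 33.0 kcal/mol for the barrier in free energy (low modes after Grimme, 1 atm) above the minimum at the reactant end of the path at ωB97M-V/def2-TZVP//B3LYP-D3(BJ)/def2-SVP in the gas phase came out 4.3 kcal/mol too high.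

The geometry comes next. What happens to the bond that H8 leaves? The optimised structures have an H8-C8 distance of 1.10 Å at the reactant end of the path and an H8-C8 distance of 1.21 Å at the transition state. The forecast of 1.40 Å for H8-C8 came out 0.19 Å too long.

And on the sulfur side? Here the computed path shows an H8-S7 distance of 1.87 Å, set against an H8-S7 distance of 1.36 Å at the product end of the path. The blind forecast of 1.68 Å for H8-S7 at the transition state came out 0.19 Å too short.

The oxygen side has a C6-O3 distance of 1.47 Å at the reactant end of the path and a C6-O3 distance of 2.14 Å at the transition state.

How far has each bond come? The bond orders are of Wiberg's kind, in the IAO basis and the charges are IAO charges, at B3LYP-D3(BJ)/def2-SVP. The saddle point carries a bond order of 0.61 for H8-C8 at the transition state, a bond order of 0.28 for H8-S7 and a bond order of 0.26 for C6-O3. The bond order of C6-O3 at the transition state, 0.26, is smaller than that of H8-C8, 0.61. Between the heavy atoms of the ring stand a bond order of 1.29 for C8-C6 at the transition state, a bond order of 1.53 for O3-C2 and a bond order of 1.29 for C2-S7. The oxygen atom has a charge of -0.31 e on O3 at the reactant end of the path and a charge of -0.44 e on O3 at the transition state.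

In terms of progress, C6-O3 stands at 69% of its change in bond order. H8-C8 stands at 35% of its change in bond order, and H8-S7 stands at 29% of its change in bond order. C6-O3 is further along than H8-C8 at the transition state, and C6-O3 is further along than H8-S7 at the transition state. Along the path H8-C8 lags behind C6-O3, and along the path H8-S7 lags behind C6-O3. The path has a single stage, with a synchronicity of 0.72 at the transition state. On average the three forming and breaking bonds stand at 45% of their change in bond order at the transition state. The blind forecast that the transition state would be central holds: the transition state is central.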